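`C/[CH:2]=[CH:1]/[CH2:3][O:9]/[CH:7]=[CH:8]\F`

Start with the two bonds at stake, C8-C2 and O9-C3, and read them off the reaction as drawn: `C/[CH:2]=[CH:1]/[CH2:3][O:9]/[CH:7]=[CH:8]\F>>C[C@H:2]([CH:1]=[CH2:3])[C@@H:8](F)[CH:7]=[O:9]`. The step drawn here, read from left to right, is a Claisen-type [3,3]-sigmatropic rearrangement of an allyl vinyl or allyl aryl ether, sulfide or amine.

What is the molecule on the left? It is an open-chain ether with O9 in the middle of its chain. On one side O9 is bonded to the methylene carbon C3, and C3 is bonded to C1, which carries one hydrogen and is double-bonded to C2. On the other side O9 is bonded to C7, which carries one hydrogen and is double-bonded to C8. Walk along the chain from C2 to C8 and you pass C1, C3, O9 and C7, so you count six atoms, and the two ends of that stretch are unconnected in the drawn reactant.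

What do those ends bear? C2 carries a methyl group and one hydrogen. C8 carries a fluorine atom and one hydrogen. Those two groups are the only substituents on the reacting atoms, apart from the hydrogens: C3 has two, and C1 and C7 have one each.

And the molecule on the right? It is an open-chain aldehyde. C7 is the aldehyde carbon, with O9 as its oxygen. C8 sits next to it and bears the fluorine atom, one hydrogen and C2. C2 bears the methyl group, one hydrogen and C1, and C1 is double-bonded to C3, which gives a vinyl group with a methylene end. As drawn, C2 and C8 are both stereocentres in this product.

So what has to happen between the two structures? C8-C2 forms and joins the two ends of the stretch. O9-C3 breaks and cuts the ether. In the same step C1-C2 drops to a single bond and C3-C1 rises to a double bond, while C8-C7 drops to a single bond and C7-O9 rises to a double bond. That makes one bond formed, one broken and four changed in order. The methyl group stays on C2 and the fluorine atom stays on C8. At the saddle point the reacting atoms C8, C2, C1, C3, O9 and C7 form a ring of six atoms, in a chair shape.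

At B3LYP-D3(BJ)/def2-SVP in the gas phase: electronic energies, counted from the minimum at the reactant end of the path; a bond's progress is the share made of its change in Wiberg bond order between the path's two ends. 23.7 kcal/mol is the barrier, -17.6 kcal/mol the reaction energy. The saddle point has C8-C2 at 2.37 Å (bond order 0.28) and O9-C3 at 1.99 Å (bond order 0.38). At the saddle point the two forming and breaking bonds have come 44% of their way on the mean; its class, 2,117 steps computed alike, has a median of 44%, with eight of ten from 37% to 54%: this step lies inside that span. Cut in two at their median reaction energy, -16.3 kcal/mol, these steps part so: the more downhill half has its saddle points at a median of 41%, the other half at 46%: in this class the bonds have come less far at the saddle points of the more downhill steps; this step is of the more downhill half. Three classes computed alike, in the order of their median reaction energies, each with that median and with the median of how far the bonds have come at its saddle points: a retro-Diels-Alder loss of dinitrogen from a 3,6-dihydropyridazine to a diene, 274 steps: -31.5 kcal/mol, 38%; this step's class, 2,117 steps: -16.3 kcal/mol, 44%; a [2+2] cycloreversion of a cyclobutanone to a ketene and an alkene, 32 steps: +22.7 kcal/mol, 52%. Eight of ten or more of the steps of this step's class keep within 10 points of its median; allow for as much on a next step of the class; less far the more downhill that next step is.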